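`[H]/N=[C:9](\[N:5]=[C:3](/C)N)[CH2:4]N`

An aminomethyl group on C9, and a methyl group and an amino group on C3, are the substituents at the reacting carbon atoms of the step `[H]/N=[C:9](\[N:5]=[C:3](/C)N)[CH2:4]N>>C[C@@:3](N)([N:5]=[C:9]=N)[CH2:4]N`. A class means here the same pattern of bonds that form, break or change their order, between the same elements; its members are steps of two public data sets, computed anew.

The reactant is an open chain with N5 between two carbon atoms. C9 is bonded to N5 by a single bond and carries a double bond to a terminal nitrogen atom, which bears one hydrogen. C3 is bonded to N5 by a double bond. N5 bears only these two carbon atoms. C4 is the methylene carbon of the aminomethyl group, and in the reactant it is bonded to C9. Four bonds change in this step. C4-C9 breaks and C4-C3 forms, which takes the aminomethyl group from C9 to C3, across N5. C3-N5 drops to a single bond, and C9-N5 rises to a double bond. At the saddle point the reacting atoms C3, C4, C9 and N5 form a ring of four atoms. C4 keeps its two hydrogens and its amino group throughout. The methyl group and the amino group on C3 keep their bonds as drawn, and so does the terminal nitrogen on C9, with its hydrogen. What is new in the product is a carbodiimide unit: C9 now bears two double bonds, one to N5 and one to the terminal nitrogen, and no carbon atom. C3 now bears four different groups, namely methyl, amino, aminomethyl and N5, and is drawn with a defined configuration.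

Geometries from B3LYP-D3(BJ)/def2-SVP; on them electronic energies in the gas phase, barriers from the minimum at the reactant end of the path. The barrier of this step: 81.0 kcal/mol at B3LYP/def2-SVP; 79.8 kcal/mol at B3LYP-D3(BJ)/def2-SVP; the move, -1.2 kcal/mol. Its class, 135 steps computed alike, has a median of -0.6 kcal/mol for that change, with eight of ten from -1.4 kcal/mol to +0.3 kcal/mol: this step lies inside that span. For a next step of this class computed alike: add the class's median to the barrier at B3LYP/def2-SVP and allow for 0.9 kcal/mol: in eight of ten or more of these steps the sum lay that near the barrier at B3LYP-D3(BJ)/def2-SVP. For this step too the sum came within the allowance: 80.4 kcal/mol, 0.6 kcal/mol from its barrier at B3LYP-D3(BJ)/def2-SVP; with nothing added the two barriers lie 1.2 kcal/mol apart; this step is itself among the 135 steps counted.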